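I start with what is drawn: `Oc1cc([C@@H]2CC(=O)c3c(O2)cc(OCc2nnn([CH2:4][CH:9]=[CH2:1])c2)cc3O)ccc1OC.c12C([N:7]([O:2])C(c2cccc1)=O)=O>>c1c2O[C@@H](CC(c2c(O)cc1OCc1nnn([CH:4][CH:9]=[CH2:1])c1)=O)c1ccc(c(O)c1)OC.c1c2c(C([N:7](C2=O)[OH:2])=O)ccc1`. On the left, the substrate has a triazole ring, and one ring nitrogen carries C4. C4 bears H4 and the vinyl group of C9 and C1. The phthalimide oxyl has O2 on N7. On the right, the former H4 sits on O2. So C4-H4 breaks and H4-O2 forms. I commit to that.

In kind, the step is a hydrogen atom transfer to the phthalimide N-oxyl radical.

Now the forecast, made blind. The forecaster was given the drawings, the bonds that change, the method and what was asked, and no number. It reasoned that the electrophilic oxygen radical should remove H4 from C4. It expected the new radical to spread over C4, C9 and C1 as an allyl system. The triazole might add some further stabilisation. The C4-H4 bond should therefore be weak.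

The barrier comes next. The forecaster argued that the triazole would withdraw electrons, and that this polar mismatch with the oxyl should raise the barrier somewhat. It reasoned that part of the allyl stabilisation would be missing at the transition state. Loss of zero-point energy should lower the barrier. Stiffening of soft contacts should raise the free energy slightly. The forecaster judged its barrier from these points.

Then the geometry. The forecaster pictured a nearly symmetric transition state, with C4, H4 and O2 almost in a line. It guessed one length for each of the two bonds.

I turn to the calculation, and I need its terms. Energies are gas-phase free energy (low modes treated after Grimme, 298 K, 1 atm), measured from the complex of both partners. The energies and geometries stem from OrbMol v2 (a neural network potential). The potential stands in for ωB97M-V with def2-TZVPD. Each electronic energy includes a correction from a small network taught on related steps at the potential's target DFT level.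

I take the energy of the whole step. I note a reaction energy that comes to 3.8 kcal/mol from one end of the path to the other, the products lying together as one complex.

Now the height. The calculation puts the step at a barrier of 25.0 kcal/mol; the blind forecast of 12.0 kcal/mol for the barrier ended up 13.0 kcal/mol too low. The start is one located arrangement of the partners, in one conformer, which need not be the lowest.

I turn to lengths. I begin with the carbon chain. I note C9-C4 of length 1.50 Å at the start of the path, beside C1-C9 at 1.32 Å at the path's start. Next I note C9-C4 at 1.46 Å at the saddle, beside C1-C9 of length 1.33 Å in the transition structure. Then come C9-C4 at 1.39 Å at the path's end and C1-C9 at 1.37 Å at the path's end.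

Now the oxyl. Its nitrogen-oxygen bond gives N7-O2 measuring 1.25 Å at the reactant end of the path, N7-O2 at 1.32 Å in the transition structure and N7-O2 at 1.36 Å at the product end.

Only the two drawn bonds remain. The breaking bond shows C4-H4 measuring 1.09 Å at the path's start and C4-H4 at 1.33 Å in the transition state. The forecast of 1.27 Å for C4-H4 ended up 0.06 Å too short.

On the forming bond I write down H4-O2 at 0.97 Å at the path's product end and H4-O2 at 1.21 Å in the transition state. The forecast of 1.26 Å for H4-O2 was 0.05 Å too long. Thermal terms come from the potential without the correction.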